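The bonds to be made in `C/[N:9]=[CH:2]\N.C/[N:4]=[CH:1]/O>>C[N:9]1[CH:2](N)[N:4](C)[CH:1]1O` are C1-N9 and N4-C2. The bonds C1-N4 and C2-N9 are double as drawn, and each drops to a single bond. Steps of two public data sets, computed anew, with the same pattern of forming, breaking and order-changing bonds between the same elements make up its class.

What does the left-hand molecule bring? In `C/[N:9]=[CH:2]\N`, the carbon C2 bears a hydrogen, an amino group and the double bond to N9. The nitrogen N9 carries a methyl group. C2 thus stands between two nitrogens, and only the one labelled N9 is a reacting atom.

And its partner? In `C/[N:4]=[CH:1]/O`, the carbon C1 bears a hydrogen, a hydroxy group and the double bond to N4. The nitrogen N4 carries a methyl group. Here a hydroxy group stands on the reacting carbon, where the partner has its amino group.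

Which atom meets which? Each reacting carbon meets the reacting nitrogen of the other molecule: C1 is joined to N9, and C2 is joined to N4. The two double bonds are the only bonds of the reactants that change. The amino and hydroxy groups stay on their carbons and keep their hydrogens, and the methyl groups stay on their nitrogens. Reactants and product carry no formal charge.

What is new in the product? The molecule `C[N:9]1[CH:2](N)[N:4](C)[CH:1]1O` has a ring of four atoms, in which carbon and nitrogen alternate. C1 now bears its hydroxy group, its hydrogen and both ring nitrogens. C2 bears its amino group, its hydrogen and both ring nitrogens. N4 and N9 each hold a methyl group and two single bonds to ring carbons.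

Gas phase, electronic energies, barriers from the separated molecules; the geometries come from B3LYP-D3(BJ)/def2-SVP.

This step's barrier is 44.1 kcal/mol at M06-2X/def2-TZVP and 42.5 kcal/mol at ωB97M-V/def2-TZVP: it moves by -1.6 kcal/mol.

Among the 31 steps of its class computed alike the median move is -1.2 kcal/mol; between -1.6 kcal/mol and -0.9 kcal/mol lie eight of ten: this step lies at the lower edge of that span.

The barrier at M06-2X/def2-TZVP with the class's median added came within 0.4 kcal/mol of the barrier at ωB97M-V/def2-TZVP in eight of ten or more of these steps: allow for as much on a next step of the class.

For this step the sum is 42.9 kcal/mol and the barrier at ωB97M-V/def2-TZVP 42.5 kcal/mol: 0.4 kcal/mol apart, within the allowance; with nothing added the two barriers lie 1.6 kcal/mol apart; this step is one of the 31 steps counted.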